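`CO[C:9]1=[N:1][C@H:5](c2ccco2)[CH2:6]1`

Look at the four ring atoms and what hangs on them. C9 carries a methoxy group through its oxygen and is double-bonded to N1. N1 bears no group of its own and links C9 to C5. C5 carries one hydrogen and a furan ring, joined through the furan carbon next to the furan oxygen, and it is a stereocentre. C6 is a methylene that closes the four-membered ring back to C9.

The step as drawn is `CO[C:9]1=[N:1][C@H:5](c2ccco2)[CH2:6]1>>CO[C:9](/[N:1]=[CH:5]/c1ccco1)=[CH2:6]`. Read across the arrow, the ring is gone and an open chain stands in its place: C6, C9, N1, C5, with the furan ring at the C5 end. Which bond goes? C6 and C5 are joined on the left and apart on the right, so C6-C5 breaks. It is the one bond that breaks, and no new pair of atoms becomes bonded. The remaining three bonds among these atoms change their order. C9-N1, the double bond of the ring, drops to a single bond. C6-C9 rises to a double bond. C6 is now a methylene end, and C9 still holds the methoxy group. N1-C5 rises to a double bond. C5 keeps its hydrogen and the furan ring, and with a double bond at C5 the stereocentre is gone. The furan ring now stands directly on one double bond, and the methoxy group stands on the other. No hydrogen changes place and nothing enters from outside: one molecule goes in and one comes out, with the same atoms. How high is the pass between ring and chain?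

Each number in a solvent rests on single points at the gas-phase geometries, in electronic energy at B3LYP-D3(BJ)/def2-SVP, and is set against the gas phase; the barrier is counted from the minimum at the reactant end of the path; up to 0.5 kcal/mol counts as about the same. Opening this ring has, in the calculation, a barrier of 27.4 kcal/mol in the gas phase. Both ends of this path keep the methoxy group on C9 and the furan ring on C5. The conductor-like model raises the barrier by 0.6 kcal/mol in acetonitrile and raises it by 0.3 kcal/mol in toluene: the second counts as about the same as in the gas phase. SMD raises the barrier by 1.5 kcal/mol in acetonitrile and raises it by 1.0 kcal/mol in toluene. For acetonitrile SMD leaves the barrier 0.9 kcal/mol above the conductor-like model's, the larger of the two gaps between the models. Charges are IAO charges. The labelled atoms are the ring carbons C9, C5 and C6 and the ring nitrogen N1 as drawn in the reactant: C6-C5 breaks, C9-N1 drops to a single bond, C6-C9 rises to a double bond and N1-C5 rises to a double bond. Signs aside, the labelled atoms bear 0.11 e more charge at the transition state than at the reactant end of the path. In every 100 steps computed alike whose labelled atoms bear over 0.10 e more charge, signs aside, at the transition state, acetonitrile in the conductor-like model lowers the barrier in 64, raises it in 15 and leaves it about the same in 21: this step belongs to the 15 with the higher barrier; in SMD acetonitrile raises this step's barrier.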